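`C[C:1]1=[CH:7]CC[CH:8]=[CH:2]1.c1coc([CH:3]=[O:4])n1`

The ring in which the bonds change at the saddle point holds six reacting atoms, C7, C1, C2, C8, O4 and C3, and it belongs to the reaction `C[C:1]1=[CH:7]CC[CH:8]=[CH:2]1.c1coc([CH:3]=[O:4])n1>>C[C:1]1=[CH:2][C@H:8]2CC[C@@H:7]1[C@H:3](c1ncco1)[O:4]2`. On the left stands a six-membered carbon ring with a methyl group on C1, in which the double bonds C7-C1 and C2-C8 are joined by the single bond C1-C2. Its partner is an aldehyde whose carbon, C3, carries a five-membered ring with one oxygen and one nitrogen. In the product, C7-C3 and C8-O4 are new bonds, C1-C2 rises to a double bond, and C7-C1, C2-C8 and C3-O4 each drop to a single bond. C7 and C8 are now bridgeheads, linked by three bridges: C1 and C2, the two methylene carbons, and C3 and O4. As drawn, from left to right, this step is a hetero-Diels-Alder reaction of a diene with a heterodienophile.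

The shape of this transition state is exo. The saddle point and the minima on both sides were optimised at B3LYP-D3(BJ)/def2-SVP, and every other level in this discussion is a single point on those geometries. How high does the saddle point stand above the separated molecules? How much energy does the whole step release? And by how much do these two numbers differ from one level to another?

Here the level is B3LYP-D3(BJ)/def2-SVP in the gas phase, energies are told in electronic energy and a barrier is measured from the separated molecules, save where something else is named. The calculation gives a 15.2 kcal/mol barrier in electronic energy above the separated molecules at B3LYP-D3(BJ)/def2-SVP in the gas phase. For the step as a whole, the balance is a reaction energy of -19.8 kcal/mol in electronic energy between the separate, relaxed molecules of the two sides at B3LYP-D3(BJ)/def2-SVP in the gas phase.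

The first single point keeps the functional of the geometry's own level and takes another basis set. It yields a 14.9 kcal/mol barrier in electronic energy above the separated molecules at B3LYP-D3(BJ)/6-31G(d)//B3LYP-D3(BJ)/def2-SVP in the gas phase. Its counterpart for the whole step is a reaction energy of -19.7 kcal/mol in electronic energy between the separate, relaxed molecules of the two sides at B3LYP-D3(BJ)/6-31G(d)//B3LYP-D3(BJ)/def2-SVP in the gas phase. Going from B3LYP-D3(BJ)/def2-SVP to B3LYP-D3(BJ)/6-31G(d)//B3LYP-D3(BJ)/def2-SVP, in electronic energy in the gas phase, moves the barrier, counted from the separated molecules, by 0.3 kcal/mol: the two values count as about the same.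

The next two single points keep the basis set of the geometry's own level and take other functionals. The first of these yields a 13.4 kcal/mol barrier in electronic energy above the separated molecules at PBE0-D3(BJ)/def2-SVP//B3LYP-D3(BJ)/def2-SVP in the gas phase. For the whole step it has a reaction energy of -28.6 kcal/mol in electronic energy between the separate, relaxed molecules of the two sides at PBE0-D3(BJ)/def2-SVP//B3LYP-D3(BJ)/def2-SVP in the gas phase. Going from B3LYP-D3(BJ)/def2-SVP to PBE0-D3(BJ)/def2-SVP//B3LYP-D3(BJ)/def2-SVP, in electronic energy in the gas phase, lowers the barrier, counted from the separated molecules, by 1.8 kcal/mol. The second stands at a 19.2 kcal/mol barrier in electronic energy above the separated molecules at ωB97X-D/def2-SVP//B3LYP-D3(BJ)/def2-SVP in the gas phase. Its figure for the whole step is a reaction energy of -25.7 kcal/mol in electronic energy between the separate, relaxed molecules of the two sides at ωB97X-D/def2-SVP//B3LYP-D3(BJ)/def2-SVP in the gas phase. Going from B3LYP-D3(BJ)/def2-SVP to ωB97X-D/def2-SVP//B3LYP-D3(BJ)/def2-SVP, in electronic energy in the gas phase, raises the barrier, counted from the separated molecules, by 4.0 kcal/mol.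

The last single point departs from the geometry's own level in both functional and basis set. Here the saddle point stands at a 21.3 kcal/mol barrier in electronic energy above the separated molecules at M06-2X/def2-TZVP//B3LYP-D3(BJ)/def2-SVP in the gas phase. The whole step comes out with a reaction energy of -21.6 kcal/mol in electronic energy between the separate, relaxed molecules of the two sides at M06-2X/def2-TZVP//B3LYP-D3(BJ)/def2-SVP in the gas phase. Going from B3LYP-D3(BJ)/def2-SVP to M06-2X/def2-TZVP//B3LYP-D3(BJ)/def2-SVP, in electronic energy in the gas phase, raises the barrier, counted from the separated molecules, by 6.1 kcal/mol.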